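Which bonds have to be made and broken in the step `[CH2:9]=[O+:5][O-:3].C[C:4](C1CC1)=[CH2:1]>>C[C@@:4]1(C2CC2)[CH2:9][O:5][O:3][CH2:1]1`, and between which labelled atoms?

The step drawn here, read from left to right, is a 1,3-dipolar cycloaddition of a carbonyl oxide to an alkene.

Two new bonds are needed: C9-C4 joins the methylene carbon of the carbonyl oxide to the substituted alkene carbon, and O3-C1 joins the terminal oxygen to the methylene end of the alkene. No bond breaks outright. C9-O5 drops to a single bond, and C4-C1 drops to a single bond. The carbonyl oxide `[CH2:9]=[O+:5][O-:3]` has two hydrogens on C9, a positive formal charge on O5 and a negative formal charge on O3. The alkene `[CH2:1]=[C:4](C)C1CC1` has a methyl group and a cyclopropyl group on C4, and two hydrogens on C1. The product `C[C:4]1(C2CC2)[CH2:9][O:5][O:3][CH2:1]1` is one neutral molecule with a five-membered ring that contains two neighbouring oxygen atoms. O5 and O3 carry no formal charge there, and C4 is not a stereocentre: its stereo mark in the step's drawing arises only from the atom labels.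

The two reaction energies told here are taken between the separate, relaxed molecules of the two sides, as the product side's energy less the reactant side's; the class is one in which two molecules become one; energies, geometries and harmonic frequencies alike come from B3LYP-D3(BJ)/def2-SVP, gas phase. A correction of +5.4 kcal/mol leads from this step's reaction energy of -64.8 kcal/mol in electronic energy to -59.4 kcal/mol with zero-point energy. Zero-point energy is what vibrations hold even at absolute zero; two molecules end as one, so free motion has turned into further vibrations, and the product side holds more zero-point energy. Taking every class together, over 22,029 computed steps in which two molecules become one, none larger than 28 non-hydrogen atoms, the corrections have their median at +4.5 kcal/mol; +3.4 kcal/mol to +5.6 kcal/mol holds four in five; so a step of no known class is estimated by its electronic reaction energy plus 4.5 kcal/mol, with 1.1 kcal/mol as the margin. That count is mostly of cycloadditions, though, and a whole class of any kind can lie outside its margin. The 241 steps counted for this class have their median correction at +5.1 kcal/mol, and four in five of the corrections lie between +4.5 kcal/mol and +5.5 kcal/mol; the step told here stands inside that range. The class's rule gives a further step's reaction energy with zero-point energy as its electronic reaction energy plus 5.1 kcal/mol, give or take 0.6 kcal/mol (how far that range reaches from its median); the margins told here describe the correction's spread, not the reaction energy's accuracy. Here the rule by the count of molecules yields -60.3 kcal/mol and the calculation -59.4 kcal/mol: a gap of 0.9 kcal/mol, inside that rule's margin of 1.1 kcal/mol. The class's rule yields -64.8 kcal/mol plus 5.1 kcal/mol, that is -59.7 kcal/mol, and leaves 0.3 kcal/mol to the computed -59.4 kcal/mol: inside the class's margin of 0.6 kcal/mol; here the class's rule comes nearer.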